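Read the groups on the reacting atoms straight off the drawing: `[CH3:4][OH:9].C/[CH:5]=[N:8]/C>>[CH2:4]=[O:9].C[CH2:5][NH:8]C`. As drawn, from left to right, this step is an uncatalysed transfer of two hydrogens from an alcohol to an imine.

What is the alcohol? It is methanol, `[CH3:4][OH:9]`: C4 carries three hydrogens, one of them named H4, and a hydroxyl group, which is O9 with H9 on it. And the imine? It is `C/[CH:5]=[N:8]/C`, a small chain with a methyl group at each end of its carbon-nitrogen double bond. C5 carries that methyl group and one hydrogen. N8 carries its methyl group and no hydrogen at all. Neither molecule holds a ring, and no atom has a formal charge.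

Which hydrogens change partners? H4 sits on carbon and passes to carbon: H4-C4 breaks and H4-C5 forms. H9 sits on oxygen and passes to nitrogen: O9-H9 breaks and H9-N8 forms. So two bonds form and two break. What happens to the heavy atoms? They keep their neighbours, and two bonds between them change order: C4-O9 rises to a double bond, and C5-N8 drops to a single bond. The two methyl groups and the two other hydrogens on C4 stay where they are, and no bond of theirs changes.

What stands on the right? You now have formaldehyde, `C=O`, whose oxygen bears no hydrogen, and the secondary amine `C[CH2:5][NH:8]C`, in which C5 bears two hydrogens and N8 bears one.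

Geometries from B3LYP-D3(BJ)/def2-SVP; on them electronic energies in the gas phase, barriers from the separated molecules. The barrier of this step: 19.9 kcal/mol at B3LYP-D3(BJ)/def2-SVP; 25.2 kcal/mol at B3LYP-D3(BJ)/def2-TZVP; the move, +5.3 kcal/mol. That move has a median of +6.1 kcal/mol in its class (31 steps computed alike) and runs from +5.0 kcal/mol to +7.1 kcal/mol in eight of ten: this step lies inside that span. The barrier at B3LYP-D3(BJ)/def2-SVP with the class's median added came within 1.1 kcal/mol of the barrier at B3LYP-D3(BJ)/def2-TZVP in eight of ten or more of these steps: allow for as much on a next step of the class. Tried on this step: 26.0 kcal/mol expected, 25.2 kcal/mol found at B3LYP-D3(BJ)/def2-TZVP: off by 0.8 kcal/mol, inside the allowance.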